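Start with what sits around the reacting atoms in `COc1ccc(-c2cc[c:9](-[c:5]3[n:7][o:2][c:6](=O)[o:4]3)o2)cc1`. C5 is a carbon of the five-membered ring and carries the furan through C9. Its two ring neighbours are N7 and O4. N7 is bonded to O2, and C6 is bonded to O2, O4 and a carbonyl oxygen. C9 is the furan carbon next to the furan oxygen, and the other carbon next to that oxygen carries a methoxyphenyl group.

The whole step as drawn: `COc1ccc(-c2cc[c:9](-[c:5]3[n:7][o:2][c:6](=O)[o:4]3)o2)cc1>>COc1ccc(-c2cc[c:9]([N:7]=[C:5]=[O:4])o2)cc1.O=[C:6]=[O:2]`. Comparing the two sides, C9-N7 forms, while C9-C5, N7-O2 and C6-O4 break. C5-O4 rises to a double bond, and so does O2-C6. On the right, N7, C5 and O4 make up the isocyanate on C9, and C6 leaves with O2 and its carbonyl oxygen. As drawn, from left to right, this step is a loss of carbon dioxide from a dioxazolone to an isocyanate (the Lossen type).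

The saddle point and the minima on both sides were optimised at B3LYP-D3(BJ)/def2-SVP, and each of the five other levels here is a single point on those same structures. How high is the barrier on these structures? How far does that number differ from level to level? And what is the energy between the two sides at each level? Unless something else is named, barriers are counted from the reactant at its lowest located minimum and given in electronic energy, in the gas phase, at B3LYP-D3(BJ)/def2-SVP.

Shifts come before barriers, with the levels taken one functional after another and one basis set after another. For the opening level of the five, in electronic energy in the gas phase, the change from B3LYP-D3(BJ)/def2-SVP to B3LYP/6-31G(d)//B3LYP-D3(BJ)/def2-SVP lowers the barrier, counted from the reactant at its lowest located minimum, by 1.4 kcal/mol. For the second, in electronic energy in the gas phase, the change from B3LYP-D3(BJ)/def2-SVP to B3LYP-D3(BJ)/def2-TZVP//B3LYP-D3(BJ)/def2-SVP lowers the barrier, counted from the reactant at its lowest located minimum, by 3.9 kcal/mol. For the third, in electronic energy in the gas phase, the change from B3LYP-D3(BJ)/def2-SVP to PBE0-D3(BJ)/def2-SVP//B3LYP-D3(BJ)/def2-SVP raises the barrier, counted from the reactant at its lowest located minimum, by 6.8 kcal/mol. For the fourth, in electronic energy in the gas phase, the change from B3LYP-D3(BJ)/def2-SVP to ωB97X-D/def2-SVP//B3LYP-D3(BJ)/def2-SVP raises the barrier, counted from the reactant at its lowest located minimum, by 8.1 kcal/mol. For the fifth, in electronic energy in the gas phase, the change from B3LYP-D3(BJ)/def2-SVP to ωB97X-D/def2-TZVP//B3LYP-D3(BJ)/def2-SVP raises the barrier, counted from the reactant at its lowest located minimum, by 5.0 kcal/mol.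

Now the barriers themselves, in the same order of levels, with the geometry's own level at the head. Level after level on the same structures (the saddle point and the minima on both sides, from B3LYP-D3(BJ)/def2-SVP), the barrier in electronic energy above the reactant at its lowest located minimum in the gas phase reads 38.9 kcal/mol at B3LYP-D3(BJ)/def2-SVP, 37.5 kcal/mol at B3LYP/6-31G(d), 35.0 kcal/mol at B3LYP-D3(BJ)/def2-TZVP, 45.7 kcal/mol at PBE0-D3(BJ)/def2-SVP, 47.0 kcal/mol at ωB97X-D/def2-SVP and 43.9 kcal/mol at ωB97X-D/def2-TZVP.

Now the energy between the two sides, again in that order. The step comes with a reaction energy of -41.8 kcal/mol at B3LYP-D3(BJ)/def2-SVP in the gas phase, in electronic energy, between the separate, relaxed molecules of the two sides. Next stands a reaction energy of -39.5 kcal/mol at B3LYP/6-31G(d)//B3LYP-D3(BJ)/def2-SVP in the gas phase, in electronic energy, between the separate, relaxed molecules of the two sides. The third entry is a reaction energy of -44.8 kcal/mol at B3LYP-D3(BJ)/def2-TZVP//B3LYP-D3(BJ)/def2-SVP in the gas phase, in electronic energy, between the separate, relaxed molecules of the two sides. The fourth is a reaction energy of -36.7 kcal/mol at PBE0-D3(BJ)/def2-SVP//B3LYP-D3(BJ)/def2-SVP in the gas phase, in electronic energy, between the separate, relaxed molecules of the two sides. The fifth is a reaction energy of -41.2 kcal/mol at ωB97X-D/def2-SVP//B3LYP-D3(BJ)/def2-SVP in the gas phase, in electronic energy, between the separate, relaxed molecules of the two sides. The sixth is a reaction energy of -43.0 kcal/mol at ωB97X-D/def2-TZVP//B3LYP-D3(BJ)/def2-SVP in the gas phase, in electronic energy, between the separate, relaxed molecules of the two sides.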